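In `COCc1ccc[c:7]([C:8](=O)[N:9]=[N+:1]=[N-:6])c1>>COCc1ccc[c:7]([N:9]=[C:8]=O)c1.[N:1]#[N:6]`, the bond to be made is C7-N9, and the bonds to be broken are C7-C8 and N9-N1. As drawn, from left to right, this step is a Curtius rearrangement. The reactant `COCc1ccc[c:7]([C:8](=O)[N:9]=[N+:1]=[N-:6])c1` is an acyl azide on a benzene ring. The ring carbon C7 carries the carbonyl carbon C8, and a methoxymethyl group stands meta to C7. C8 bears a doubly bonded oxygen and a single bond to N9. From N9 runs the azide chain: N9 is doubly bonded to N1, and N1 is doubly bonded to N6. N1 carries a positive formal charge and N6 a negative one. Two molecules stand on the product side. One is the aryl isocyanate `COCc1ccc[c:7]([N:9]=[C:8]=O)c1`, in which the nitrogen N9 stands on the ring carbon C7. C8-N9 rises to a double bond. C8 there has two neighbours, N9 and the oxygen, each joined by a double bond. The other is dinitrogen `[N:1]#[N:6]`, made of N1 and N6. N1-N6 is a triple bond there, and neither atom carries a formal charge. All energies are electronic energies in the gas phase; the two levels differ in how the energy is computed, not in the structures: the geometries are those of B3LYP-D3(BJ)/def2-SVP; by reaction energy is meant the difference between the separate, relaxed molecules of the two sides. This step's reaction energy is -44.0 kcal/mol at B3LYP-D3(BJ)/def2-SVP and -53.0 kcal/mol at ωB97M-V/def2-TZVP; that is a shift of -9.0 kcal/mol. In this class, with 224 steps counted, the shift has a median of -9.1 kcal/mol, eight of ten from -9.6 kcal/mol to -8.6 kcal/mol; this step, one of those counted, lies inside that span. As to a further step of the class, its reaction energy at B3LYP-D3(BJ)/def2-SVP less 9.1 kcal/mol stands for the one at ωB97M-V/def2-TZVP, allowing 0.5 kcal/mol (how far that span reaches from its median); the margin tells how well the one level can stand in for the other in this class, not how accurate either is. For this step the rule yields -44.0 kcal/mol less 9.1 kcal/mol, that is -53.1 kcal/mol; the calculation at ωB97M-V/def2-TZVP has -53.0 kcal/mol, a gap of 0.1 kcal/mol, inside the margin.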